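Begin with what the drawing shows you. In `COc1ccccc1[N@H+:4](C)[BH3-:6]`, N4 carries H4, a methyl group, a 2-methoxyphenyl ring and the boron B6, and B6 carries three hydrogens, one of them H6. Beside it stands carbon dioxide, `O=C=O`. The second member, `[BH3-:6][N@@H+:4](C)c1ccc(Cl)cc1`, has a 4-chlorophenyl ring on N4 in that place. The step as drawn is `COc1ccccc1[N@H+:4](C)[BH3-:6].O=[C:7]=[O:1]>>COc1ccccc1[N:4](C)[BH2:6].O=[CH:7][OH:1]`. Which bonds change? H4-N4 and B6-H6 break, and H4-O1 and H6-C7 form.

What has been varied, and where does it sit? The ring is bonded directly to N4, an atom that gives up H4. The methoxy group stands on the ring carbon next to the one bonded to N4. The chlorine stands on the ring carbon opposite that one.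

What would you predict from these structures? The forecaster reasoned that the chlorine would draw electron density away and leave the boron hydrogen less hydridic. It expected the hydride transfer to be the more demanding part, so a withdrawing group should raise the barrier. The forecaster argued that the methoxy oxygen could donate toward boron as the hydride leaves. The forecaster concluded that the 2-methoxyphenyl member would have the lower barrier, and it guessed a size for the gap.

The setting, unless another is named: electronic energy, ωB97M-V/def2-TZVP//B3LYP-D3(BJ)/def2-SVP, the gas phase, with a barrier measured from the separated molecules. On the direction of the effect, the blind forecast that the 2-methoxyphenyl member would have the lower barrier does not hold: the barrier in electronic energy above the separated molecules at ωB97M-V/def2-TZVP//B3LYP-D3(BJ)/def2-SVP in the gas phase for the 4-chlorophenyl member, 23.1 kcal/mol, is lower than that for the 2-methoxyphenyl member, 24.3 kcal/mol. The blind forecast of 1.5 kcal/mol for the gap by which the 2-methoxyphenyl member would lie below the other, both barriers taken in electronic energy above the separated molecules at ωB97M-V/def2-TZVP//B3LYP-D3(BJ)/def2-SVP in the gas phase, came out 2.7 kcal/mol too large. How far apart do the two members lie? The barrier in electronic energy above the separated molecules at ωB97M-V/def2-TZVP//B3LYP-D3(BJ)/def2-SVP in the gas phase of the 2-methoxyphenyl member lies 1.2 kcal/mol above that of the 4-chlorophenyl member.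

Now look at each transition state. Charges are IAO charges and bond orders are Wiberg bond orders in the IAO basis, at B3LYP-D3(BJ)/def2-SVP. The transition state is central in both members. Take H4-N4, the bond on the atom that carries the varied ring. At the transition state of the 2-methoxyphenyl member, B6-H6 is further along than H4-N4, and at the transition state of the 2-methoxyphenyl member, H6-C7 is further along than H4-N4. Turn to the chlorine ring: at the transition state of the 4-chlorophenyl member, H4-N4 is less advanced than B6-H6, and at the transition state of the 4-chlorophenyl member, H6-C7 is further along than H4-N4. What about H4-O1? H4-O1 and H4-N4 are about equally far along at the transition state of the 4-chlorophenyl member. And the pair of bonds that share H6? B6-H6 and H6-C7 are about equally far along at the transition state of the 2-methoxyphenyl member, and B6-H6 and H6-C7 are about equally far along at the transition state of the 4-chlorophenyl member. Set side by side, the two members are about the same in the share of its change in bond order that H4-O1 has made, the share of its change in bond order that H6-C7 has made, the share of its change in bond order that H4-N4 has made, the share of its change in bond order that B6-H6 has made, the charge on H4, the charge on N4, the charge on B6, the charge on H6, the charge on C7 and the charge on O1, all at the transition state.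

Where does the step end? The reaction energy in electronic energy between the separate, relaxed molecules of the two sides at ωB97M-V/def2-TZVP//B3LYP-D3(BJ)/def2-SVP in the gas phase for the 4-chlorophenyl member, -1.7 kcal/mol, is lower than that for the 2-methoxyphenyl member, 1.3 kcal/mol. And the energies from the geometry optimisation itself? The barrier in electronic energy above the separated molecules at B3LYP-D3(BJ)/def2-SVP in the gas phase for the 4-chlorophenyl member, 15.3 kcal/mol, is lower than that for the 2-methoxyphenyl member, 17.0 kcal/mol.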